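I start with what is drawn. The dipole is `C[N-:9][N+:1]#[C:8]C(F)(F)F`. N9 bears a methyl group and a formal negative charge. N1 sits in the middle with the formal positive charge. C8 bears the trifluoromethyl group. The partner is `C[C:5]#[CH:3]`. C3 is the end with a hydrogen, C5 the carbon with the methyl group. The product is `C[n:9]1[n:1][c:8](C(F)(F)F)[cH:3][c:5]1C`, a ring of five atoms as drawn.

Which bonds must change? C8-C3 forms. N9-C5 forms. That closes the ring, and the two substituted carbons end up apart from each other.

Now the height of the climb, read from the structures alone. The forecaster reasoned that the trifluoromethyl group makes the dipole more electrophilic, and that the methyl group on the alkyne raises its occupied orbitals. It reasoned that the electronic pairing should be reasonable. The forecaster judged propyne a poor partner beside activated alkenes, so it expected a barrier somewhat above the low end for additions of this kind. For the reaction energy, the forecaster argued that pi bonds would be traded for two sigma bonds. It thought that the new pyrazole ring and a high-energy dipole should both add to a large release.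

I need a convention before any energy: barriers are counted from the separated molecules; unless something else is named they are given in electronic energy, in the gas phase, at ωB97M-V/def2-TZVP//B3LYP-D3(BJ)/def2-SVP. On that footing the saddle point stands as an 8.7 kcal/mol barrier in electronic energy above the separated molecules at ωB97M-V/def2-TZVP//B3LYP-D3(BJ)/def2-SVP in the gas phase. Concerning the climb, the blind forecast of 15.0 kcal/mol for the barrier in electronic energy above the separated molecules at ωB97M-V/def2-TZVP//B3LYP-D3(BJ)/def2-SVP in the gas phase came out 6.3 kcal/mol too high. The other side of the step comes out as a reaction energy of -117.9 kcal/mol in electronic energy between the separate, relaxed molecules of the two sides at ωB97M-V/def2-TZVP//B3LYP-D3(BJ)/def2-SVP in the gas phase. The blind forecast of -72.0 kcal/mol for the reaction energy in electronic energy between the separate, relaxed molecules of the two sides at ωB97M-V/def2-TZVP//B3LYP-D3(BJ)/def2-SVP in the gas phase came out 45.9 kcal/mol too high.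

Next question: from where do I count? The two partners can form a complex, and that is a second starting point. From it I get an 11.7 kcal/mol barrier in electronic energy above the complex of the two partners at ωB97M-V/def2-TZVP//B3LYP-D3(BJ)/def2-SVP in the gas phase. At the geometry's own level, counted from the complex of the two partners the barrier in electronic energy at B3LYP-D3(BJ)/def2-SVP in the gas phase is 5.0 kcal/mol higher than counted from the separated molecules. One caution: in a basis of this size each partner borrows the other's basis functions once the two are close, which lowers the complex and the transition state by a few kcal/mol against the separated molecules (basis-set superposition).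

Now I keep the geometries and change the level. Side by side, on the geometries optimised at B3LYP-D3(BJ)/def2-SVP, the saddle point's and those of the minima on both sides, the barrier in electronic energy above the separated molecules in the gas phase comes to 3.9 kcal/mol at B3LYP-D3(BJ)/def2-SVP, 8.1 kcal/mol at B3LYP/6-31G(d), 8.4 kcal/mol at M06-2X/6-311+G(d,p), 7.0 kcal/mol at ωB97X-D/def2-SVP and 8.7 kcal/mol at ωB97M-V/def2-TZVP.

Solvent models come at the end. For acetonitrile, going from the gas phase to the SMD (solvation model based on density) continuum model of acetonitrile at B3LYP-D3(BJ)/def2-SVP, in electronic energy, raises the barrier, counted from the separated molecules, by 2.2 kcal/mol. For toluene, going from the gas phase to the SMD (solvation model based on density) continuum model of toluene at B3LYP-D3(BJ)/def2-SVP, in electronic energy, raises the barrier, counted from the separated molecules, by 1.1 kcal/mol.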